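`C[C@H:1](c1cccc(F)c1)/[CH:7]=[CH:5]\[CH:6]=[CH2:4]`

Two bonds to one hydrogen carry this step: H1-C1 breaks and H1-C4 forms. H1 leaves the carbon that bears the methyl group and the fluorophenyl ring, and it arrives at the methylene end of the chain. The whole change reads `C[C@H:1](c1cccc(F)c1)/[CH:7]=[CH:5]\[CH:6]=[CH2:4]>>C/[C:1](c1cccc(F)c1)=[CH:7]\[CH:5]=[CH:6]/[CH3:4]`.

What happens to the carbon chain between the two ends? In the reactant `[CH2:4]=[CH:6]/[CH:5]=[CH:7]\[C@H:1](C)c1cccc(F)c1` the double bonds are drawn at C7-C5 and C6-C4. C7-C5 drops to a single bond, and C6-C4 drops to a single bond. C1-C7 rises to a double bond, and C5-C6 rises to a double bond. The product `[CH3:4]/[CH:6]=[CH:5]\[CH:7]=[C:1](/C)c1cccc(F)c1` again holds a diene, now with C1 as one of its ends and C4 as a methyl carbon.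

On which structures do the energies stand? The saddle point and the minima on both sides were optimised at B3LYP-D3(BJ)/def2-SVP, and each of the other levels is a single point on those structures. As for the convention, energies are given in electronic energy at B3LYP-D3(BJ)/def2-SVP in the gas phase, unless something else is named, and a barrier is counted from the reactant at its lowest located minimum.

How high is the barrier at the geometry's own level? For the hydrogen shift the calculation finds a 32.5 kcal/mol barrier in electronic energy above the reactant at its lowest located minimum at B3LYP-D3(BJ)/def2-SVP in the gas phase.

What remains once the dispersion term is left out? The answer is a 34.5 kcal/mol barrier in electronic energy above the reactant at its lowest located minimum at B3LYP/def2-SVP//B3LYP-D3(BJ)/def2-SVP in the gas phase.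

What do the two other levels give for the same saddle point? One of them yields a 36.3 kcal/mol barrier in electronic energy above the reactant at its lowest located minimum at ωB97X-D/6-311+G(d,p)//B3LYP-D3(BJ)/def2-SVP in the gas phase. With the other comes a 36.9 kcal/mol barrier in electronic energy above the reactant at its lowest located minimum at ωB97M-V/def2-TZVP//B3LYP-D3(BJ)/def2-SVP in the gas phase.

Where does the product lie against the reactant? At the geometry's own level the step has a -7.4 kcal/mol reaction energy in electronic energy between the separate, relaxed molecules of the two sides at B3LYP-D3(BJ)/def2-SVP in the gas phase, and the dispersion-free single points give a -8.0 kcal/mol reaction energy in electronic energy between the separate, relaxed molecules of the two sides at B3LYP/def2-SVP//B3LYP-D3(BJ)/def2-SVP in the gas phase. The computed values at the two remaining levels are a -4.9 kcal/mol reaction energy in electronic energy between the separate, relaxed molecules of the two sides at ωB97X-D/6-311+G(d,p)//B3LYP-D3(BJ)/def2-SVP in the gas phase and a -5.0 kcal/mol reaction energy in electronic energy between the separate, relaxed molecules of the two sides at ωB97M-V/def2-TZVP//B3LYP-D3(BJ)/def2-SVP in the gas phase.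

How large are the shifts of the barrier against the geometry's own level? For the dispersion term, at B3LYP-D3(BJ)/def2-SVP, in electronic energy, the D3(BJ) dispersion term lowers the barrier, counted from the reactant at its lowest located minimum, by 2.0 kcal/mol. Set against B3LYP-D3(BJ)/def2-SVP, ωB97X-D/6-311+G(d,p)//B3LYP-D3(BJ)/def2-SVP raises the barrier, counted from the reactant at its lowest located minimum, by 3.8 kcal/mol, both in electronic energy in the gas phase. Set against B3LYP-D3(BJ)/def2-SVP, ωB97M-V/def2-TZVP//B3LYP-D3(BJ)/def2-SVP raises the barrier, counted from the reactant at its lowest located minimum, by 4.4 kcal/mol, both in electronic energy in the gas phase.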